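`Clc1ccc([C:1]([CH:7]=[C:5]=[O:10])=[O:9])cc1.C1C[C:3](=[O:2])C1`

One group is exchanged: C1 carries a 4-chlorophenyl group in one member of this pair and an acetoxymethyl group in the other. The two starting molecules are `[O:10]=[C:5]=[CH:7][C:1](=[O:9])c1ccc(Cl)cc1` and `CC(=O)OCC(=O)C=C=O`, and each meets the same four-membered ketone, `[O:2]=[C:3]1CCC1`. In both products a new six-membered ring has closed, with the ketone's ring carbon as its spiro centre.

Two bonds form in the step, O9-C3 and C5-O2. C1 itself forms no new bond, and it stays joined to its group throughout. Its neighbours are involved, however: O9-C1 drops to a single bond, C1-C7 rises to a double bond, C5-C7 drops to a single bond, and O9 is one end of the new bond O9-C3, which forms as the ketone's C3-O2 drops to a single bond. The exchanged group therefore stands next to a bond-forming atom, while C5 and O2 lie further off, at the other end of the chain. What does the exchange do to the barrier? Which of the two new bonds, if either, responds at the transition state? And what happens to the energy of the whole step?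

The barrier is the natural place to start. Energies are given in electronic energy at ωB97M-V/def2-TZVP//B3LYP-D3(BJ)/def2-SVP in the gas phase, unless something else is named, and a barrier is counted from the separated molecules. In the calculation, from the 4-chlorophenyl member to the acetoxymethyl member the barrier in electronic energy above the separated molecules at ωB97M-V/def2-TZVP//B3LYP-D3(BJ)/def2-SVP in the gas phase goes down by 1.6 kcal/mol, from 2.5 kcal/mol to 0.9 kcal/mol.

The transition states come next. By bond order is meant the Wiberg bond order in the IAO basis, by charge the IAO charge, at B3LYP-D3(BJ)/def2-SVP. The bond at O9 stands closest to the exchanged group, and its length can be read beside that of its partner bond in each member. In the optimised structures, O9-C3 at the transition state of the 4-chlorophenyl member, 2.24 Å, is longer than C5-O2, 1.92 Å. For the other member, O9-C3 at the transition state of the acetoxymethyl member, 2.26 Å, is longer than C5-O2, 1.88 Å. Which bond has come further in the acetoxymethyl member? There, at the transition state of the acetoxymethyl member, C5-O2 is further along than O9-C3.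

What do the two members look like side by side? Across the reacting atoms, the two members are about the same in the O9-C3 distance, the charge on O9, the charge on C5, the charge on C3 and the charge on O2, all at the transition state. The remaining distance is the one at the far end of the chain, and here C5-O2 at the transition state of the 4-chlorophenyl member, 1.92 Å, is longer than that bond at the transition state of the acetoxymethyl member, 1.88 Å. Where do the two saddle points stand on the path? The calculation places them as follows: the transition state is early in both members.

Where does the step end? With the ring closed in each member, the reaction energy in electronic energy between the separate, relaxed molecules of the two sides at ωB97M-V/def2-TZVP//B3LYP-D3(BJ)/def2-SVP in the gas phase for the 4-chlorophenyl member, -29.3 kcal/mol, and that for the acetoxymethyl member, -28.8 kcal/mol, are about the same.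

The barrier returns once more, now with the method used for the geometries: the barrier in electronic energy above the separated molecules at B3LYP-D3(BJ)/def2-SVP in the gas phase for the 4-chlorophenyl member, -2.9 kcal/mol, and that for the acetoxymethyl member, -2.9 kcal/mol, are about the same.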